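`CC(C)(C)[C@H:2]1[C:7](C)=[CH:4][C:3]1=O`

A tert-butyl group sits on C2, which also carries one hydrogen and is bonded to the carbonyl carbon C3. Beside C2 in the ring stands C7, which bears a methyl group and is double-bonded to C4; C4 carries one hydrogen and is bonded to C3, and these four carbons make up a four-membered ring. The step as drawn is `CC(C)(C)[C@H:2]1[C:7](C)=[CH:4][C:3]1=O>>CC(C)(C)/[CH:2]=[C:7](\C)[CH:4]=[C:3]=O`. As drawn, from left to right, this step is an electrocyclic ring opening of a cyclobutenone to a vinylketene. Read from the two sides, C3-C2 breaks, C3-C4 rises to a double bond, C4-C7 drops to a single bond and C7-C2 rises to a double bond, while the methyl group stays on C7 and the tert-butyl group on C2. The reactant, the saddle point and the product were optimised at B3LYP-D3(BJ)/def2-SVP; every other level here is a single point on those geometries. How high does the saddle point stand above the ring, how far apart do the two ends of the step lie, and how much do those figures differ from level to level? Unless something else is named, barriers are counted from the reactant at its lowest located minimum and given in electronic energy, in the gas phase, at B3LYP-D3(BJ)/def2-SVP. The climb to the saddle point comes out as a 27.7 kcal/mol barrier above the reactant at its lowest located minimum, in electronic energy at B3LYP-D3(BJ)/def2-SVP in the gas phase. The two ends of the step are separated by a reaction energy of 3.8 kcal/mol between the reactant and the product, each at its lowest located minimum, in electronic energy at B3LYP-D3(BJ)/def2-SVP in the gas phase.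

The single points come one functional after another, with the basis sets in turn. What does the series give at its opening? The climb comes out as a 30.4 kcal/mol barrier above the reactant at its lowest located minimum, in electronic energy at PBE0-D3(BJ)/def2-SVP//B3LYP-D3(BJ)/def2-SVP in the gas phase. Beside it stands a reaction energy of 8.7 kcal/mol between the reactant and the product, each at its lowest located minimum, in electronic energy at PBE0-D3(BJ)/def2-SVP//B3LYP-D3(BJ)/def2-SVP in the gas phase. Going from B3LYP-D3(BJ)/def2-SVP to PBE0-D3(BJ)/def2-SVP//B3LYP-D3(BJ)/def2-SVP, in electronic energy in the gas phase, raises the barrier, counted from the reactant at its lowest located minimum, by 2.7 kcal/mol. With the functional kept and the basis set exchanged, how high is the saddle point? The answer is a 28.5 kcal/mol barrier above the reactant at its lowest located minimum, in electronic energy at PBE0-D3(BJ)/def2-TZVP//B3LYP-D3(BJ)/def2-SVP in the gas phase. The two ends of the step then lie apart by a reaction energy of 5.9 kcal/mol between the reactant and the product, each at its lowest located minimum, in electronic energy at PBE0-D3(BJ)/def2-TZVP//B3LYP-D3(BJ)/def2-SVP in the gas phase. Going from B3LYP-D3(BJ)/def2-SVP to PBE0-D3(BJ)/def2-TZVP//B3LYP-D3(BJ)/def2-SVP, in electronic energy in the gas phase, moves the barrier, counted from the reactant at its lowest located minimum, by 0.8 kcal/mol: the two values count as about the same.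

The next functional brings the same questions for both basis sets. Its opening single point holds a 32.5 kcal/mol barrier above the reactant at its lowest located minimum, in electronic energy at ωB97X-D/def2-SVP//B3LYP-D3(BJ)/def2-SVP in the gas phase. The ends of the step stand at a reaction energy of 8.9 kcal/mol between the reactant and the product, each at its lowest located minimum, in electronic energy at ωB97X-D/def2-SVP//B3LYP-D3(BJ)/def2-SVP in the gas phase. Going from B3LYP-D3(BJ)/def2-SVP to ωB97X-D/def2-SVP//B3LYP-D3(BJ)/def2-SVP, in electronic energy in the gas phase, raises the barrier, counted from the reactant at its lowest located minimum, by 4.8 kcal/mol. The second basis set gives a 30.5 kcal/mol barrier above the reactant at its lowest located minimum, in electronic energy at ωB97X-D/def2-TZVP//B3LYP-D3(BJ)/def2-SVP in the gas phase. Alongside it comes a reaction energy of 5.7 kcal/mol between the reactant and the product, each at its lowest located minimum, in electronic energy at ωB97X-D/def2-TZVP//B3LYP-D3(BJ)/def2-SVP in the gas phase. Going from B3LYP-D3(BJ)/def2-SVP to ωB97X-D/def2-TZVP//B3LYP-D3(BJ)/def2-SVP, in electronic energy in the gas phase, raises the barrier, counted from the reactant at its lowest located minimum, by 2.8 kcal/mol. One further functional remains, and it enters with one basis set. What are its two figures? The saddle point stands at a 30.3 kcal/mol barrier above the reactant at its lowest located minimum, in electronic energy at ωB97M-V/def2-TZVP//B3LYP-D3(BJ)/def2-SVP in the gas phase. The ends of the step are separated by a reaction energy of 5.5 kcal/mol between the reactant and the product, each at its lowest located minimum, in electronic energy at ωB97M-V/def2-TZVP//B3LYP-D3(BJ)/def2-SVP in the gas phase. Going from B3LYP-D3(BJ)/def2-SVP to ωB97M-V/def2-TZVP//B3LYP-D3(BJ)/def2-SVP, in electronic energy in the gas phase, raises the barrier, counted from the reactant at its lowest located minimum, by 2.6 kcal/mol.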